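`CC[C@H:4]1[CH:3]=[C:1](C(F)(F)F)[O:8]1>>CC/[CH:4]=[CH:3]/[C:1](C(F)(F)F)=[O:8]`

`FC(F)(F)[C:1]1=[CH:3][C@@H:4](C2CC2)[O:8]1>>FC(F)(F)[C:1](/[CH:3]=[CH:4]/C1CC1)=[O:8]`

The two reactions shown share their class: either one, taken from left to right as drawn, is a four-electron ring opening of a 2H-oxete.

The ethyl member and the cyclopropyl member share one four-membered ring on the left-hand side, made of O8, C1, C3 and C4, with the trifluoromethyl group on C1 and a double bond between C1 and C3. Each left-hand side is a single molecule, and so is each right-hand side. On the right of both reactions stands an open-chain ketone: C1 is the carbonyl carbon and still bears the trifluoromethyl group, and C3 and C4 are joined by a double bond drawn trans. The ring is gone. In both reactions O8-C4 breaks, O8-C1 rises to a double bond, C3-C4 rises to a double bond, and C1-C3 drops to a single bond. The one group that changes from member to member stands on C4: the ethyl member carries an ethyl group there, the cyclopropyl member a cyclopropyl group. On the left-hand side this group sits directly on the ring carbon that is bonded to O8. On the right-hand side it sits on the same carbon, now an end of the C3-C4 double bond.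

What is compared throughout is the reaction energy at B3LYP-D3(BJ)/def2-SVP in the gas phase; lower means more negative or less positive, and a lower member is named only where the two differ by more than 1.0 kcal/mol; one definition serves both members: right-hand side less left-hand side, taken between the reactant and the product, each at its lowest located minimum; reactants and products keep the structures optimised at B3LYP-D3(BJ)/def2-SVP, where their harmonic frequencies are computed as well; the conditions behind a free energy are an ideal gas at 1 atm for each molecule, and 298.15 K.

In electronic energy, -27.9 kcal/mol is computed as the reaction energy of the ethyl member, -30.8 kcal/mol as that of the cyclopropyl member: a difference of 2.9 kcal/mol, and the cyclopropyl member lies lower.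

In free energy the reaction energy of the ethyl member is -29.4 kcal/mol and that of the cyclopropyl member -32.3 kcal/mol; the difference comes to 2.9 kcal/mol, and the lower value belongs to the cyclopropyl member.

Run the cyclopropyl member's reaction forwards and the ethyl member's backwards, on paper: the energy of that exchange is the cyclopropyl member's reaction energy less the ethyl member's.

On going from electronic energy to free energy the reaction energy of the ethyl member shifts by -1.5 kcal/mol, the one of the cyclopropyl member by -1.5 kcal/mol; the difference is -2.9 kcal/mol both times: unchanged to the tenth.

Within the class (368 counted pairs from 264 reactions), one reaction energy shifts by 1.4 kcal/mol and a pair's difference by 0.4 kcal/mol (median sizes); in eight pairs out of ten the difference changes by 0.7 kcal/mol at most; 303 pairs can be ranked in electronic energy, and in free energy the ranking is unchanged in 290, reversed in none and lost, as too close, in 13; this pair is part of that count.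

For one more pair from the class, carry the difference in electronic energy over unchanged; eight times out of ten the difference in free energy lies within 0.7 kcal/mol of that; the lower member stays the lower in 290 of 303 pairs that can be ranked; for a single reaction energy the median shift is 1.4 kcal/mol, two times the difference's 0.4 kcal/mol or more; the 0.7 kcal/mol reflects how the differences scatter, not how accurate the harmonic treatment is.

In this pair the difference is the same to the tenth at both settings, within the rule's 0.7 kcal/mol; the cyclopropyl member stays the lower member, in electronic energy and in free energy.

How often such an estimate holds was counted on some computed cases of the class; for further cases it may hold less often.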